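What is the barrier of this step in two kinds of calculation, and what do I allow for on a next step of its kind?

Start with the groups: in the reaction as drawn, `COC(=O)[C:3](/[CH:9]=[CH:5]/C(=O)N(C)C)=[N+:1]=[N-:8]>>COC(=O)[C:3]1=[CH:9][C@H:5](C(=O)N(C)C)[N:8]=[N:1]1`, a methyl ester group sits on C3 and a dimethylamide group sits on C5. The step drawn here, read from left to right, is a 1,5-electrocyclisation of a vinyldiazo compound to a 3H-pyrazole.

The reactant is an open chain. C3 carries the diazo unit through N1, with N8 as the terminal nitrogen; N1 bears a formal plus charge and N8 a formal minus charge. C3 is also joined by a single bond to C9, and C9 is joined by a double bond to C5. C9 and C5 each bear one hydrogen.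

In the product, C5-N8 forms, linking the terminal nitrogen to C5. The new ring has five members, two nitrogens and three carbons. C5-C9 and C3-N1 drop to single bonds, and C9-C3 rises to a double bond. C5 is now a stereocentre bearing hydrogen, the dimethylamide group, C9 and N8, and the product carries no formal charges.

The geometries come from B3LYP-D3(BJ)/def2-SVP; the barriers, electronic energies in the gas phase, count from the reactant at its lowest located minimum. This step's barrier is 29.0 kcal/mol at B3LYP/def2-SVP and 28.1 kcal/mol at B3LYP-D3(BJ)/def2-SVP: it moves by -0.9 kcal/mol. The class's own record, 65 steps computed alike: a median move of -0.3 kcal/mol, eight of ten from -0.7 kcal/mol to -0.1 kcal/mol: this step lies under the lower end of that span. A small median move, -0.3 kcal/mol: the allowance is what to mind; what carries over to a next step computed alike is the barrier at B3LYP/def2-SVP plus the class's median, with an allowance of 0.4 kcal/mol, as an estimate of the barrier at B3LYP-D3(BJ)/def2-SVP: it held in eight of ten or more of these steps. On this step itself the barrier at B3LYP/def2-SVP lies 0.9 kcal/mol from the one at B3LYP-D3(BJ)/def2-SVP; the median added brings it to 28.7 kcal/mol, 0.6 kcal/mol away: outside the allowance. This step is itself among the 65 steps counted.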